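Right, let us put the drawing on the board and read it. `Br[C:4]([CH:5]=[CH2:1])=[CH2:7].CO[C:3]1=[CH:2]CCC1=O>>CO[C@:3]12C(=O)CC[C@H:2]1[CH2:7][C:4](Br)=[CH:5][CH2:1]2` On the open-chain molecule, the bromine stands on C4, an inner carbon of the diene, with the methylene end C7 on C4 and C5 between C4 and the other methylene end, C1. On the five-membered ring, C3 carries the methoxy group and stands next to the carbon of the ketone, while C2 carries one hydrogen. The step drawn here, read from left to right, is a Diels-Alder reaction. Two bonds form, C1-C3 and C7-C2. C3-C2 drops to a single bond, C1-C5 and C4-C7 each drop to a single bond, and C5-C4 rises to a double bond. The reacting atoms form a ring of six atoms at the transition state, and its shape is exo.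

How high is this step? And when we say the barrier, which kind of energy do we mean, and where do we put the zero? From here on, energies are given in electronic energy at ωB97M-V/def2-TZVP//B3LYP-D3(BJ)/def2-SVP in the gas phase and a barrier is counted from the separated molecules, unless something else is named. We begin with a barrier of 20.8 kcal/mol in electronic energy above the separated molecules at ωB97M-V/def2-TZVP//B3LYP-D3(BJ)/def2-SVP in the gas phase. Next on the board comes a barrier of 22.3 kcal/mol in electronic energy with zero-point energy above the separated molecules at ωB97M-V/def2-TZVP//B3LYP-D3(BJ)/def2-SVP in the gas phase.

The enthalpy of activation is the heat content of the saddle point minus that of its starting point, with the thermal motion of the molecules counted in. The calculation places a barrier of 21.7 kcal/mol in enthalpy above the separated molecules at ωB97M-V/def2-TZVP//B3LYP-D3(BJ)/def2-SVP in the gas phase. Moving on to free energy, we write down a barrier of 35.8 kcal/mol in free energy (harmonic, 1 atm) above the separated molecules at ωB97M-V/def2-TZVP//B3LYP-D3(BJ)/def2-SVP in the gas phase. The treatment of the low modes is our next setting, and there we find a barrier of 36.5 kcal/mol in free energy (low modes after Grimme, 1 atm) above the separated molecules at ωB97M-V/def2-TZVP//B3LYP-D3(BJ)/def2-SVP in the gas phase. The standard state is the remaining setting on our board, and it brings us to a barrier of 34.6 kcal/mol in free energy (low modes after Grimme, 1 M) above the separated molecules at ωB97M-V/def2-TZVP//B3LYP-D3(BJ)/def2-SVP in the gas phase.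

All of these start from the two molecules far apart. Yet the two partners also form a complex at the reactant end of the path. Where does the same saddle point stand from that minimum? The calculation has a barrier of 23.3 kcal/mol in electronic energy above the complex of the two partners at ωB97M-V/def2-TZVP//B3LYP-D3(BJ)/def2-SVP in the gas phase. Counted from the complex of the two partners the barrier in electronic energy at B3LYP-D3(BJ)/def2-SVP in the gas phase is 5.3 kcal/mol higher than counted from the separated molecules. Keep basis-set superposition in mind: with a double-zeta basis, partners that sit close use each other's basis functions, so the complex and the saddle point both come out a few kcal/mol too low relative to the separated molecules.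

Where does the step lead? The path ends at the bicyclic product `CO[C@@:3]12[CH2:1][CH:5]=[C:4](Br)[CH2:7][C@@H:2]1CCC2=O`, with the bromine still on C4. The step has a -34.0 kcal/mol reaction energy in electronic energy between the minima at the two ends of the path at B3LYP-D3(BJ)/def2-SVP in the gas phase. The path shows a -38.3 kcal/mol reaction energy in electronic energy between the minima at the two ends of the path at ωB97M-V/def2-TZVP//B3LYP-D3(BJ)/def2-SVP in the gas phase.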